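What does nitrous oxide do to this cyclohexene acetate, and what do I need to keep in mind about its barrier?

Take the reaction as drawn, `[N-:4]=[N+:1]=[O:6].CC(=O)O[C:2]1=[CH:9]CCCC1>>CC(=O)O[C@:2]12CCCC[C@H:9]1[O:6][N:1]=[N:4]2`, and look at the reacting atoms on its left side. C2 carries an acetate group through the ester oxygen, and C9, its partner in the ring double bond, carries one hydrogen.

As drawn, from left to right, this step is a 1,3-dipolar cycloaddition of nitrous oxide to an alkene.

The alkene partner, `CC(=O)O[C:2]1=[CH:9]CCCC1`, is a six-membered carbocycle with one double bond, C9-C2. Beyond that bond the ring holds four methylene groups, one of them joined to C2 and one to C9. The acetate group ends in a carbonyl and a methyl group, and neither of these holds a reacting atom. The other partner, `[N-:4]=[N+:1]=[O:6]`, is a chain of three atoms, N4, N1 and O6, with N1 in the middle. As drawn, N1 has a formal plus charge, N4 has a formal minus charge, and N1 has a double bond to each neighbour.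

Two new bonds form. O6-C9 joins the oxygen end of the chain to the alkene carbon with the hydrogen, and N4-C2 joins the nitrogen end to the carbon with the acetate group. In the same step, O6-N1 drops to a single bond, and C9-C2 drops to a single bond. N4-N1 is drawn double on both sides of the arrow. At the saddle point, the reacting atoms form a ring of five atoms.

The product, `CC(=O)O[C@:2]12CCCC[C@H:9]1[O:6][N:1]=[N:4]2`, has a new five-membered ring of C2, C9, O6, N1 and N4, which shares the C9-C2 edge with the six-membered carbocycle. C2 now bears the acetate group and N4, C9 bears its hydrogen and O6, and the formal charges are gone.

In this class two molecules meet at the saddle point; level, geometries and harmonic frequencies: B3LYP-D3(BJ)/def2-SVP; ideal gases, 298.15 K, 1 atm each; barriers count from the separated molecules.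

The Gibbs free energy of activation is the electronic barrier plus the changes in zero-point energy and thermal enthalpy, plus the entropy term, which is minus the temperature times the change in entropy.

A correction of +12.1 kcal/mol leads from 30.4 kcal/mol in electronic energy to 42.5 kcal/mol in free energy.

The entropy term alone comes to +12.1 kcal/mol: at the saddle point two molecules move as one unit, and free motion has turned into vibration.

In the 76 reactions counted for this class the median correction is +12.0 kcal/mol, four in five from +11.7 kcal/mol to +12.3 kcal/mol; here it lies inside that range.

Among these reactions a correction of +12.0 kcal/mol brought the electronic barrier to the one in free energy, within a margin of 0.3 kcal/mol, in at least four cases in five.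

This reaction's own sum, 42.4 kcal/mol, misses the computed 42.5 kcal/mol by 0.1 kcal/mol: inside the margin.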